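How high is the barrier when this ring gives off dinitrogen, and how far does that number differ from level to level?

The bonds at stake stand in the drawing `C[n:3]1[n:4][n:1][c:2](-c2ccc(-c3cccc(Cl)c3)cc2)[n:5]1>>C[N-:3][N+:5]#[C:2]c1ccc(-c2cccc(Cl)c2)cc1.[N:4]#[N:1]`: C2-N1 and N3-N4 break. Read around the ring of five atoms: N3 carries the methyl group, C2 carries the aryl group, and N4 and N1 stand between them. With both bonds broken, N4 and N1 leave as dinitrogen, drawn with a triple bond between them. N3 stays behind with the methyl group and a negative formal charge, N5 holds a positive formal charge, and C2 and N5 are drawn with a triple bond between them. As drawn, from left to right, this step is a loss of dinitrogen from a 2,5-disubstituted tetrazole to a nitrile imine.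

The saddle point and the minima on both sides were optimised at B3LYP-D3(BJ)/def2-SVP, and every other level is a single point on those geometries. Throughout, the level is B3LYP-D3(BJ)/def2-SVP in the gas phase and the energies are given in electronic energy, unless something else is named; a barrier is counted from the reactant at its lowest located minimum. Two questions stand open. What does the change from the geometry's own level to each of the other levels do to the barrier? And what barrier does each level then give?

Two of the other levels share one basis set. Take those to begin with. For the first of them, in electronic energy in the gas phase, the change from B3LYP-D3(BJ)/def2-SVP to B3LYP/6-31G(d)//B3LYP-D3(BJ)/def2-SVP lowers the barrier, counted from the reactant at its lowest located minimum, by 1.1 kcal/mol. For its partner, in electronic energy in the gas phase, the change from B3LYP-D3(BJ)/def2-SVP to B3LYP-D3(BJ)/6-31G(d)//B3LYP-D3(BJ)/def2-SVP lowers the barrier, counted from the reactant at its lowest located minimum, by 1.2 kcal/mol. Three further levels remain, and they come one after another. Taking the next, in electronic energy in the gas phase, the change from B3LYP-D3(BJ)/def2-SVP to M06-2X/6-311+G(d,p)//B3LYP-D3(BJ)/def2-SVP raises the barrier, counted from the reactant at its lowest located minimum, by 6.4 kcal/mol. Going on, in electronic energy in the gas phase, the change from B3LYP-D3(BJ)/def2-SVP to ωB97M-V/def2-TZVP//B3LYP-D3(BJ)/def2-SVP raises the barrier, counted from the reactant at its lowest located minimum, by 8.0 kcal/mol. Finally, in electronic energy in the gas phase, the change from B3LYP-D3(BJ)/def2-SVP to ωB97X-D/def2-SVP//B3LYP-D3(BJ)/def2-SVP raises the barrier, counted from the reactant at its lowest located minimum, by 11.6 kcal/mol.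

Now the barriers themselves, in the same order of levels, with the geometry's own level at the head. For this saddle point, on the geometries optimised at B3LYP-D3(BJ)/def2-SVP, the saddle point's and those of the minima on both sides, the barrier in electronic energy above the reactant at its lowest located minimum in the gas phase comes to 44.1 kcal/mol at B3LYP-D3(BJ)/def2-SVP, 43.0 kcal/mol at B3LYP/6-31G(d), 42.9 kcal/mol at B3LYP-D3(BJ)/6-31G(d), 50.5 kcal/mol at M06-2X/6-311+G(d,p), 52.1 kcal/mol at ωB97M-V/def2-TZVP and 55.7 kcal/mol at ωB97X-D/def2-SVP.

Now the reaction energies. The products, taken apart from each other, are the nitrile imine `C[N-][N+]#Cc1ccc(-c2cccc(Cl)c2)cc1` and dinitrogen `N#N`. For the step as drawn, the geometry's own level comes first, and the calculation gives a 28.7 kcal/mol reaction energy in electronic energy between the separate, relaxed molecules of the two sides at B3LYP-D3(BJ)/def2-SVP in the gas phase. The two levels that share a basis set give a 25.6 kcal/mol reaction energy in electronic energy between the separate, relaxed molecules of the two sides at B3LYP/6-31G(d)//B3LYP-D3(BJ)/def2-SVP in the gas phase and a 29.7 kcal/mol reaction energy in electronic energy between the separate, relaxed molecules of the two sides at B3LYP-D3(BJ)/6-31G(d)//B3LYP-D3(BJ)/def2-SVP in the gas phase. Next stand a 27.4 kcal/mol reaction energy in electronic energy between the separate, relaxed molecules of the two sides at M06-2X/6-311+G(d,p)//B3LYP-D3(BJ)/def2-SVP in the gas phase and a 30.4 kcal/mol reaction energy in electronic energy between the separate, relaxed molecules of the two sides at ωB97M-V/def2-TZVP//B3LYP-D3(BJ)/def2-SVP in the gas phase. The sequence closes with a 36.8 kcal/mol reaction energy in electronic energy between the separate, relaxed molecules of the two sides at ωB97X-D/def2-SVP//B3LYP-D3(BJ)/def2-SVP in the gas phase.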